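The bonds at stake in `N#C[C:4]1(C#N)[CH2:1][N:3]1c1c(F)c(F)c(F)c(F)c1F>>N#C[C-:4](C#N)[N+:3](c1c(F)c(F)c(F)c(F)c1F)=[CH2:1]` are C4-C1 and N3-C1, two sides of the three-membered ring on the left of the arrow. That ring consists of two carbon atoms and one nitrogen atom, and C1, C4 and N3 are each joined to the other two by single bonds. C1 is the unsubstituted corner, a methylene carbon with two hydrogens. C4 is a quaternary carbon: besides its two ring bonds it carries two cyano groups, both attached through their carbon atoms. N3 is a neutral nitrogen with three single bonds, two within the ring and the third to an aryl ring. That aryl ring is a six-membered carbon ring with fluorine on all five remaining positions, a pentafluorophenyl group, and both positions next to the carbon attached to N3 bear fluorine. The reactant carries no formal charge on any atom. In the reaction C4-C1 breaks, which opens the three-membered ring, and N3-C1 rises to a double bond. The product is an open chain of three atoms with N3 in the middle: N3 now bears a formal positive charge and C4 a formal negative charge.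

Of this reaction's class 49 reactions are computed by us and summarised on a card (the numbers of one class's reactions, counted together); each is, as drawn, a ring opening of an aziridine to an azomethine ylide; all of them start from an aziridine-2,2-dicarbonitrile with an aryl or hetaryl group on nitrogen. Electronic energies throughout, at ωB97M-V/def2-TZVP//B3LYP-D3(BJ)/def2-SVP in the gas phase; barriers are measured from the minimum at the reactant end of the path. The card's median barrier is 32.6 kcal/mol, and eight of ten of its barriers lie between 32.1 kcal/mol and 33.5 kcal/mol. As an estimate for a member left out, the median of the others has a mean absolute error of 0.6 kcal/mol; for 98% of the members it lies within two kcal/mol. The other members' median gives this reaction 32.6 kcal/mol. Computed, this reaction's barrier comes to 38.5 kcal/mol. This barrier lies over the upper end of the span in which eight of ten of the card's barriers lie. 5.9 kcal/mol too low: so the estimate came out, a miss larger than the card's mean error of 0.6 kcal/mol. At the saddle point, C4-C1: between 2.00 Å and 2.02 Å in eight of ten of the card's reactions, 2.01 Å by the card's estimate, 2.04 Å in the calculation.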